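A methyl group on one side and a bromine-bearing carbon on the other stand next to the reacting atoms in `C[C:1]#[N+:2][O-:8].C[C@@H](Br)[CH:3]=[O:7]>>C[C@@H](Br)[C@H:3]1[O:8][N:2]=[C:1](C)[O:7]1`. The step drawn here, read from left to right, is a 1,3-dipolar cycloaddition of a nitrile oxide to a carbonyl group. The nitrile oxide `C[C:1]#[N+:2][O-:8]` carries its methyl group on C1, which is triple-bonded to N2; N2 bears the formal positive charge and O8, bonded to it, the formal negative charge. The aldehyde `C[C@@H](Br)[CH:3]=[O:7]` has a hydrogen on its carbonyl carbon C3, which is double-bonded to O7 and joined to a carbon bearing bromine, methyl and hydrogen. Two bonds form, C1-O7 and O8-C3. The O7-C3 bond drops to a single bond, and C1-N2, drawn triple in the nitrile oxide, is drawn double in the product. The new ring of `C[C:1]1=[N:2][O:8][C@H:3]([C@@H](C)Br)[O:7]1` holds five atoms, C1, N2, O8, C3 and O7; C3 now bears two oxygens, and N2 and O8 are drawn uncharged. Gas phase, electronic energies, barriers from the separated molecules; the geometries come from B3LYP-D3(BJ)/def2-SVP. At B3LYP/def2-SVP this step's barrier is 14.9 kcal/mol, at B3LYP-D3(BJ)/def2-SVP 8.8 kcal/mol: a move by -6.1 kcal/mol. The moves of 74 steps computed alike in its class have the median -5.5 kcal/mol; between -6.6 kcal/mol and -4.8 kcal/mol fall eight of ten moves: this step lies inside that span. Take what B3LYP/def2-SVP gives for the barrier of a next step computed alike, add the class's median, and the result estimates the B3LYP-D3(BJ)/def2-SVP barrier within an allowance of 1.1 kcal/mol: among the steps counted the allowance covered eight of ten or more. The bare distance between this step's two barriers is 6.1 kcal/mol; after the median is added the sum, 9.4 kcal/mol, stands 0.6 kcal/mol away, within the allowance. This step is itself among the 74 steps counted.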